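Let us begin with the bonds that have to change, and put the step on the board to read them off: `c1coc(-c2ccc[n:1][c:6]2[N:4]=[N+:8]=[N-:5])c1>>c1coc(-c2ccc[n:1]3[n:5][n:8][n:4][c:6]23)c1`. On the left, C6 is a ring carbon bonded to the ring nitrogen N1, and it carries the azide chain N4, N8, N5, with the positive formal charge on N8 and the negative one on N5. The bond we have to make is N1-N5. C6-N4 gains double-bond character. N4-N8 and N8-N5 step down in bond order. No bond has to be cut outright, and that is the whole list. The oxygen-containing ring on the neighbouring carbon stays out of it. On the right we count a new five-membered ring, fused to the six-membered ring that carried the azide.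

As drawn, from left to right, this step is an azide-tetrazole ring closure.

We now have two questions on the board. How high is the saddle point that lies between these two structures? And how much does that number depend on the level at which we ask?

The saddle point and the minima on both sides were optimised at B3LYP-D3(BJ)/def2-SVP, and that is the geometry's own level. Every other level here is a single point on those structures. The level is B3LYP-D3(BJ)/def2-SVP in the gas phase and the energies are given in electronic energy, unless something else is named; a barrier is counted from the reactant at its lowest located minimum.

We take the shifts before the barriers, and we go through the three other levels in the order their names suggest. We begin with B3LYP-D3(BJ)/def2-TZVP. In electronic energy in the gas phase, the change from B3LYP-D3(BJ)/def2-SVP to B3LYP-D3(BJ)/def2-TZVP//B3LYP-D3(BJ)/def2-SVP moves the barrier, counted from the reactant at its lowest located minimum, by 0.1 kcal/mol, which counts as about the same.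

Next on the board comes M06-2X/6-311+G(d,p). In electronic energy in the gas phase, the change from B3LYP-D3(BJ)/def2-SVP to M06-2X/6-311+G(d,p)//B3LYP-D3(BJ)/def2-SVP raises the barrier, counted from the reactant at its lowest located minimum, by 2.5 kcal/mol.

The third entry is M06-2X/def2-TZVP. In electronic energy in the gas phase, the change from B3LYP-D3(BJ)/def2-SVP to M06-2X/def2-TZVP//B3LYP-D3(BJ)/def2-SVP raises the barrier, counted from the reactant at its lowest located minimum, by 3.5 kcal/mol.

Now we write down the barriers themselves, in the same order. For the saddle point as optimised, the calculation gives a barrier of 18.7 kcal/mol in electronic energy above the reactant at its lowest located minimum at B3LYP-D3(BJ)/def2-SVP in the gas phase. The first single point gives us a barrier of 18.9 kcal/mol in electronic energy above the reactant at its lowest located minimum at B3LYP-D3(BJ)/def2-TZVP//B3LYP-D3(BJ)/def2-SVP in the gas phase. Beside it we write a barrier of 21.3 kcal/mol in electronic energy above the reactant at its lowest located minimum at M06-2X/6-311+G(d,p)//B3LYP-D3(BJ)/def2-SVP in the gas phase. The column of barriers closes with a barrier of 22.3 kcal/mol in electronic energy above the reactant at its lowest located minimum at M06-2X/def2-TZVP//B3LYP-D3(BJ)/def2-SVP in the gas phase.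

That leaves the two ends of the step. How do the azide and the fused ring stand against each other once each has relaxed? For the optimised minima, we have a reaction energy in electronic energy between the separate, relaxed molecules of the two sides at B3LYP-D3(BJ)/def2-SVP in the gas phase that comes to -1.7 kcal/mol. The first single point computes a reaction energy in electronic energy between the separate, relaxed molecules of the two sides at B3LYP-D3(BJ)/def2-TZVP//B3LYP-D3(BJ)/def2-SVP in the gas phase that comes to -1.6 kcal/mol. The next entry on the board is a reaction energy in electronic energy between the separate, relaxed molecules of the two sides at M06-2X/6-311+G(d,p)//B3LYP-D3(BJ)/def2-SVP in the gas phase that comes to -5.0 kcal/mol. Our last entry is a reaction energy in electronic energy between the separate, relaxed molecules of the two sides at M06-2X/def2-TZVP//B3LYP-D3(BJ)/def2-SVP in the gas phase that comes to -4.7 kcal/mol.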